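Which bonds have to be made and broken in `C[C:3](=O)[C@:9]1(C)[CH:6]=[CH:4][C:8](c2ccccn2)=[CH:2]1>>C[C:3](=O)[C@H:6]1[C:9](C)=[CH:2][C:8](c2ccccn2)=[CH:4]1`, and how high is the barrier of that step?

One bond has to be made, C3-C6, and one has to be broken, C3-C9. The step drawn here, read from left to right, is a [1,5]-sigmatropic shift of an acyl group around a cyclopentadiene ring.

Let us take the reactant slowly, atom by atom. Its five-membered ring runs through C9, C6, C4, C8 and C2, and the bond from C2 back to C9 closes it. C9 is the one ring atom with four single bonds. It carries a methyl group and the acetyl group, attached through the carbonyl carbon C3, as well as its ring neighbours C6 and C2, and it is a stereocentre. C6 and C4 are joined by a double bond, and each carries one hydrogen. C8 and C2 are joined by the second double bond of the ring. C2 carries one hydrogen, and C8 carries a pyridine ring, attached through the ring carbon next to its nitrogen.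

Now the changes. C3-C9 breaks and C3-C6 forms, so the acetyl group stays on the ring, on the neighbouring atom C6. In the same step, C6-C4 drops to a single bond and C4-C8 rises to a double bond, while C8-C2 drops to a single bond and C9-C2 rises to a double bond. The pyridine ring stays on C8.

In the product, C6 is the new stereocentre, bearing the acetyl group and a hydrogen, and C9 is a doubly bonded ring carbon bearing the methyl group.

Counted from the reactant at its lowest located minimum: electronic energies, gas phase, geometries from B3LYP-D3(BJ)/def2-SVP throughout. The barrier of this step: 26.9 kcal/mol at B3LYP-D3(BJ)/def2-SVP; 30.0 kcal/mol at ωB97M-V/def2-TZVP; the move, +3.1 kcal/mol. Over 60 steps of the class, computed alike, that change has a median of +2.2 kcal/mol; its middle eight tenths run from 0.0 kcal/mol to +3.2 kcal/mol: this step lies inside that span. A next step of this class computed alike: its barrier at B3LYP-D3(BJ)/def2-SVP plus the class's median, give or take 2.2 kcal/mol, is what to expect at ωB97M-V/def2-TZVP: it held in eight of ten or more of these steps. Held against this step: the sum, 29.1 kcal/mol, lies 0.9 kcal/mol from the barrier at ωB97M-V/def2-TZVP, 30.0 kcal/mol: inside the allowance.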